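The question is how high the barrier of the step `C1CC1[S-:8].COc1ccccc1[S:4][S:6]C>>C[S:6][S:8]C1CC1.COc1ccccc1[S-:4]` is, and on what the quoted figure depends.

The answer begins with the structures. On the left, S8 carries the negative charge and is bonded to a ring of three carbon atoms. The other partner has two different ends: S6 bears a methyl group, and S4 is bonded to a benzene ring whose neighbouring ring carbon bears a methoxy group. The bond S8-S6 forms and the bond S6-S4 breaks, so S6 changes partner and the negative charge ends up on S4. The products as drawn are `CSSC1CC1` and `COc1ccccc1[S-]`. As drawn, from left to right, this step is a thiol-disulfide exchange, in which a thiolate attacks one sulfur of a disulfide and the other sulfur leaves as a thiolate. This calculation treats one thiolate anion and one disulfide in a continuum model of the solvent, with no explicit solvent molecule and with no thiol or added base.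

Three questions are open. How high does the saddle point between these two ends stand? In which kind of energy is that height given? From which starting point is it counted?

Unless something else is named, barriers are counted from the separated molecules and given in electronic energy, in a conductor-like polarizable continuum model of water, at ωB97M-V/def2-TZVP//B3LYP-D3(BJ)/ma-def2-SVP (with p functions on hydrogen); the geometries were optimised in that medium too. On that footing the calculation gives a barrier of 5.6 kcal/mol at ωB97M-V/def2-TZVP//B3LYP-D3(BJ)/ma-def2-SVP (with p functions on hydrogen) in a conductor-like polarizable continuum model of water, in electronic energy, above the separated molecules.

The first move away from the bare electronic energy is to zero-point energy. The saddle point then stands at a barrier of 6.0 kcal/mol at ωB97M-V/def2-TZVP//B3LYP-D3(BJ)/ma-def2-SVP (with p functions on hydrogen) in a conductor-like polarizable continuum model of water, in electronic energy with zero-point energy, above the separated molecules. Going from electronic energy to electronic energy with zero-point energy at B3LYP-D3(BJ)/ma-def2-SVP (with p functions on hydrogen) in a conductor-like polarizable continuum model of water moves the barrier, counted from the separated molecules, by 0.4 kcal/mol: the two values count as about the same.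

The enthalpy of activation is the difference in enthalpy between the transition state and the reactants, the heat taken up at constant pressure in reaching the saddle point. Here the climb comes out as a barrier of 6.1 kcal/mol at ωB97M-V/def2-TZVP//B3LYP-D3(BJ)/ma-def2-SVP (with p functions on hydrogen) in a conductor-like polarizable continuum model of water, in enthalpy, above the separated molecules.

Next comes a barrier of 17.3 kcal/mol at ωB97M-V/def2-TZVP//B3LYP-D3(BJ)/ma-def2-SVP (with p functions on hydrogen) in a conductor-like polarizable continuum model of water, in free energy (harmonic, 1 atm), above the separated molecules. Going from electronic energy to free energy (harmonic, 1 atm) at B3LYP-D3(BJ)/ma-def2-SVP (with p functions on hydrogen) in a conductor-like polarizable continuum model of water raises the barrier, counted from the separated molecules, by 11.7 kcal/mol.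

The treatment of the low modes is the next setting, and it brings a barrier of 18.7 kcal/mol at ωB97M-V/def2-TZVP//B3LYP-D3(BJ)/ma-def2-SVP (with p functions on hydrogen) in a conductor-like polarizable continuum model of water, in free energy (low modes after Grimme, 1 atm), above the separated molecules. The standard state is the last setting. The harmonic treatment now yields a barrier of 15.4 kcal/mol at ωB97M-V/def2-TZVP//B3LYP-D3(BJ)/ma-def2-SVP (with p functions on hydrogen) in a conductor-like polarizable continuum model of water, in free energy (harmonic, 1 M), above the separated molecules. The low modes after Grimme yield a barrier of 16.8 kcal/mol at ωB97M-V/def2-TZVP//B3LYP-D3(BJ)/ma-def2-SVP (with p functions on hydrogen) in a conductor-like polarizable continuum model of water, in free energy (low modes after Grimme, 1 M), above the separated molecules.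

The second matter is the starting point of the count. Two partners can be counted from the separated molecules, as up to here, or from the complex that they form. Taking the complex as the zero, the calculation arrives at a barrier of 10.0 kcal/mol at ωB97M-V/def2-TZVP//B3LYP-D3(BJ)/ma-def2-SVP (with p functions on hydrogen) in a conductor-like polarizable continuum model of water, in electronic energy, above the complex of the two partners. The same zero, taken in free energy at the molar standard state, yields a barrier of 11.3 kcal/mol at ωB97M-V/def2-TZVP//B3LYP-D3(BJ)/ma-def2-SVP (with p functions on hydrogen) in a conductor-like polarizable continuum model of water, in free energy (harmonic, 1 M), above the complex of the two partners.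

How far apart do the two zeros lie? Counted from the complex of the two partners the barrier in electronic energy at B3LYP-D3(BJ)/ma-def2-SVP (with p functions on hydrogen) in a conductor-like polarizable continuum model of water is 4.9 kcal/mol higher than counted from the separated molecules. One caution: in a basis of this size each partner borrows the other's basis functions once the two are close, which lowers the complex and the transition state by a few kcal/mol against the separated molecules (basis-set superposition).

The last question is where the step leads. The step has a reaction energy of -6.3 kcal/mol at B3LYP-D3(BJ)/ma-def2-SVP (with p functions on hydrogen) in a conductor-like polarizable continuum model of water, in electronic energy, between the minima at the two ends of the path. The step shows a reaction energy of -7.1 kcal/mol at ωB97M-V/def2-TZVP//B3LYP-D3(BJ)/ma-def2-SVP (with p functions on hydrogen) in a conductor-like polarizable continuum model of water, in electronic energy, between the minima at the two ends of the path.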